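`[RhH2+:5]<-1<-2(<-[OH]C)(<-[CH:3](=[CH2:4]2)CN(C2=NN[C@@H](c3ccc([N+]([O-])=O)s3)S2)C(C)=O)<-[P:2](CCC[P:1]1(C)C)(C)C`

The organic partner is a terminal alkene, C3-C4, held side-on by Rh5. C3 carries a methylene leading to an amide nitrogen, and that nitrogen bears an acetyl group and a five-membered ring of sulfur, two nitrogens and two carbons, with a nitrothiophene on the ring carbon between sulfur and nitrogen. Here is the step:

`[RhH2+:5]<-1<-2(<-[OH]C)(<-[CH:3](=[CH2:4]2)CN(C2=NN[C@@H](c3ccc([N+]([O-])=O)s3)S2)C(C)=O)<-[P:2](CCC[P:1]1(C)C)(C)C>>[RhH+:5]<-1([C@H:3]([CH3:4])CN(C(=O)C)C2S[C@H](c3ccc([N+](=O)[O-])s3)NN=2)(<-[OH]C)<-[P:2](C)(CCC[P:1]1(C)C)C`

An arrow in the drawing shows a ligand atom that lends electrons to the metal, and arrows from neighbouring carbons stand together for one side-on hold. In the starting complex Rh5 carries bis(dimethylphosphino)propane and methanol. Rh5 also carries H5 and a second hydride. In kind, the step is an insertion of an alkene into one rhodium-hydrogen bond of a cationic dihydride. At the start the alkene is already lined up with the bond from Rh5 to H5. OrbMol v2 (a neural network potential) supplied both energies and geometries. The whole holds a single positive charge, and no counterion was included. Forms with the ligands rearranged were not computed.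

The forecaster, who saw the kind of step, the drawing and a short note on the start, and no number, took Rh5 as a trivalent centre with H5 beside the alkene, probably opposite a phosphorus or the other hydride, and reckoned that this bond to the metal was already weak. It judged that this alignment asked for little reorganisation, pointing to a compact saddle and a low barrier. It sent H5 to the terminal C4 and left the metal on C3, a secondary alkyl whose aminomethyl branch pressed a little against the phosphine methyl groups and pushed the barrier up slightly. The electron-withdrawing amide nitrogen next door, it reasoned, made C3 a better partner for the metal, while the cationic charge made the alkene a good donor and the hydride fairly mobile. The product looked unsaturated to it, yet the new methyl group could offer an agostic contact, and the amide oxygen or ring heteroatoms might reach the open site. Trading a metal-hydrogen bond and a carbon-carbon pi bond for carbon-hydrogen and metal-carbon sigma bonds seemed somewhat downhill to the forecaster, and it pictured the metal-hydrogen distance stretching only a little at the saddle.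

Now the calculation, geometry first. In the drawing the end has C3 bonded straight to Rh5 and C4 as a methyl carrying the former H5, with the second hydride, methanol and both phosphorus atoms still on the metal. C4-H5 forms, and Rh5-H5 and Rh5-C4 pass into an agostic contact. Rh5-H5 runs from 1.58 Å through 1.62 Å at the saddle point to 1.85 Å. The guess for Rh5-H5 at the saddle point, 1.68 Å, turned out 0.06 Å too long. Rh5-C4 is 2.27 Å in the first minimum, 2.25 Å in the transition state and 2.32 Å in the second minimum. C4-H5 is 1.19 Å in the second minimum. The saddle-point length of C4-H5 is left out, as the method fixes it less well. In the first minimum the angle Rh5-H5-C4 is 71°, at the transition state about 90°, in the second minimum 97°. At the end H5 and C4 are held by Rh5 in an agostic contact that is not drawn. Next, the carbon skeleton. At the transition state C3-C4 reads 1.42 Å; it is 1.37 Å in the first minimum and 1.50 Å in the second minimum. At the transition state Rh5-C3 is 2.16 Å, in the second minimum 2.06 Å. On to the phosphorus atoms. Rh5-P1 comes to 2.33 Å at the saddle, against 2.37 Å in the first minimum and 2.24 Å in the second minimum. Rh5-P2 runs from 2.26 Å in the first minimum to 2.30 Å in the transition structure and to 2.36 Å in the second minimum.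

Now the energy side. OrbMol v2 imitates ωB97M-V/def2-TZVPD; a small network taught at this level on like steps corrected its electronic energies. Zero-point energy is not part of the electronic energies, and a hydrogen moves in this step. Energies are gas-phase electronic energy, counted from the first minimum. The step has to cross a 3.7 kcal/mol barrier. The path started from one initial conformer. On the barrier the forecaster said 8.0 kcal/mol, which is 4.3 kcal/mol too high. The second minimum sits 2.0 kcal/mol below the first. The guess for end minus start, -6.0 kcal/mol, lay 4.0 kcal/mol too low.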